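`CC(C)(C)[c:5]1[n:10][n:4][cH:3][n:8][n:2]1.C[C:9]#[CH:1]>>CC(C)(C)[C@:5]12[N:10]=[N:4][C@H:3]([N:8]=[N:2]1)[C:9](C)=[CH:1]2`

`CC(C)(C)[c:5]1[n:10][n:4][cH:3][n:8][n:2]1.[CH:1]#[CH:9]>>CC(C)(C)[C@:5]12[N:10]=[N:4][C@H:3]([N:8]=[N:2]1)[CH:9]=[CH:1]2`

Taken from left to right as drawn, each of the two reactions is a Diels-Alder reaction of an azine with an alkyne.

One group separates the two drawings: on C9 the methyl member carries a methyl group and the hydrogen member a hydrogen atom. On the left-hand side of both stands the same azine, a six-membered ring of four nitrogens and two carbons. Its carbons are C5, which bears a tert-butyl group, and C3, which bears a hydrogen. Beside it stands the alkyne, C1 triple-bonded to C9, with a hydrogen on C1. On the right-hand side of both there is one bicyclic molecule. It has two bonds that the left-hand side lacks, C5-C1 and C3-C9, so the alkyne carbons now bridge the two ring carbons. No bond is gone between any two atoms; the rest is a change of bond type. C1-C9 drops to a double bond. C5-N2, C5-N10, N8-C3 and N4-C3 drop to single bonds, and N2-N8 and N10-N4 rise to double bonds. The changed group sits directly on one of the atoms whose bonds change: on the left-hand side on the alkyne carbon C9, on the right-hand side on the same C9, now bonded to C3 and double-bonded to C1.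

Lower means further towards the negative; at 1.0 kcal/mol or less apart, two reaction energies are too close to call; the structures of reactants and products were optimised once, at B3LYP-D3(BJ)/def2-SVP, and both levels use them; gas phase and electronic energy are common to the four reaction energies; for both members the reaction energy is taken between the separate, relaxed molecules of the two sides, right-hand side less left-hand side.

At B3LYP-D3(BJ)/def2-SVP, -39.8 kcal/mol is computed as the reaction energy of the methyl member, -42.5 kcal/mol as that of the hydrogen member: a difference of 2.7 kcal/mol, and the hydrogen member lies lower.

For the reaction energy at B3LYP-D3(BJ)/def2-TZVP the calculation returns -34.9 kcal/mol for the methyl member and -37.6 kcal/mol for the hydrogen member, so that the hydrogen member lies 2.7 kcal/mol lower.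

The hydrogen member's reaction energy less the methyl member's equals the energy of an exchange on paper, in which the hydrogen member's reaction runs forwards and the methyl member's backwards.

The methyl member's reaction energy shifts by +4.9 kcal/mol between B3LYP-D3(BJ)/def2-SVP and B3LYP-D3(BJ)/def2-TZVP; the hydrogen member's shifts by +4.9 kcal/mol: the difference stays at -2.7 kcal/mol, the same to the tenth.

For this class the count runs over 100 pairs, which draw on 84 reactions: a pair's difference changes by a median of 0.6 kcal/mol, against 4.9 kcal/mol for a reaction energy alone, both as sizes; in eight pairs out of ten the change is 1.0 kcal/mol or less; for the 82 pairs that can be ranked at B3LYP-D3(BJ)/def2-SVP, the ranking at B3LYP-D3(BJ)/def2-TZVP is the same in 77, reversed in none and too close to call in 5; the pairs counted for the class include this pair.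

For one more pair from the class, the difference at B3LYP-D3(BJ)/def2-SVP serves as the estimate at B3LYP-D3(BJ)/def2-TZVP, to within 1.0 kcal/mol eight times out of ten; the ranking is kept in 77 of 82 ranked pairs; one reaction energy alone shifts by 4.9 kcal/mol in the median, at least double the 0.6 kcal/mol of a difference; what is measured is the change of level, not the error of either level.

The rule holds exactly here: the difference is the same to the tenth at both settings; and the hydrogen member keeps the lower reaction energy from B3LYP-D3(BJ)/def2-SVP to B3LYP-D3(BJ)/def2-TZVP.

How often such an estimate holds was counted on some computed cases of the class; for further cases it may hold less often.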